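`C/[N:1]=[N+:5](\C)[N-:9]c1c(F)c(F)c(F)c(F)c1F.Br[C:7]#[CH:4]>>C[N:1]1[N:5](C)[N:9](c2c(F)c(F)c(F)c(F)c2F)[C:7](Br)=[CH:4]1`

`C/[N:1]=[N+:5](\C)[N-:9]C(=O)C(F)(F)F.Br[C:7]#[CH:4]>>C[N:1]1[N:5](C)[N:9](C(=O)C(F)(F)F)[C:7](Br)=[CH:4]1`

Taken from left to right as drawn, each of the two reactions is a 1,3-dipolar cycloaddition of an azimine to an alkyne.

Both reactions share one alkyne, with bromine on C7 and hydrogen on C4, and one chain of three nitrogen atoms, N1, N5 and N9, with a methyl group on N1 and another on N5. The left-hand side of each reaction holds two separate molecules, that alkyne and the azimine. In the azimine, N1 is doubly bonded to N5, N5 bears a formal positive charge and N9 a formal negative charge. The right-hand side of each reaction holds one molecule, a five-membered ring of N1, N5, N9, C7 and C4, and it carries no formal charges. In both members two bonds form, N1-C4 and N9-C7, and these close the ring. N1-N5 drops to a single bond. C4-C7, a triple bond on the left-hand side, is a double bond on the right-hand side. No link between two atoms is gone altogether. The one group that is changed sits on N9: the pentafluorophenyl member has a pentafluorophenyl group there, joined through a ring carbon, and the trifluoroacetyl member has a trifluoroacetyl group there, joined through its carbonyl carbon. N9 is one of the atoms that takes a new bond, so on the left-hand side the group stands directly on a reacting atom. On the right-hand side it stands on that same atom, now a ring member between N5 and C7.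

Lower means more negative or less positive, and a lower member is named only where the two differ by more than 1.0 kcal/mol; gas phase and electronic energy are common to the four reaction energies; the structures of reactants and products were optimised once, at B3LYP-D3(BJ)/def2-SVP, and both levels use them; a reaction energy is, for both members, the difference between the separate, relaxed molecules of the two sides, left-hand side subtracted from right-hand side.

At B3LYP-D3(BJ)/def2-SVP the pentafluorophenyl member shows a reaction energy of -58.7 kcal/mol, the trifluoroacetyl member one of -65.5 kcal/mol, so that the trifluoroacetyl member lies 6.8 kcal/mol lower.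

At B3LYP-D3(BJ)/def2-TZVP the reaction energy of the pentafluorophenyl member is -49.6 kcal/mol and that of the trifluoroacetyl member -55.0 kcal/mol: the trifluoroacetyl member is lower in reaction energy by 5.4 kcal/mol.

The trifluoroacetyl member's reaction energy less the pentafluorophenyl member's equals the energy of an exchange on paper, in which the trifluoroacetyl member's reaction runs forwards and the pentafluorophenyl member's backwards.

Between B3LYP-D3(BJ)/def2-SVP and B3LYP-D3(BJ)/def2-TZVP the shifts in reaction energy are +9.1 kcal/mol for the pentafluorophenyl member, +10.5 kcal/mol for the trifluoroacetyl member; the difference was -6.8 kcal/mol and becomes -5.4 kcal/mol: a change of 1.4 kcal/mol.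

For 590 counted pairs from 390 reactions of the class, 1.1 kcal/mol is the median size of a difference's change, 9.5 kcal/mol that of a reaction energy's shift; in eight pairs out of ten the change is 1.8 kcal/mol or less; a lower member is named at B3LYP-D3(BJ)/def2-SVP in 463 pairs; at B3LYP-D3(BJ)/def2-TZVP that member stays lower in 425, gives way in none, and the call is too close in 38; this pair was itself counted for the class.

If a pair is a new one of this class, the difference at B3LYP-D3(BJ)/def2-TZVP can be put equal to the one at B3LYP-D3(BJ)/def2-SVP, a rule that is off by 1.8 kcal/mol or less eight times out of ten; in 425 of the 463 ranked pairs the lower member stays the same; one reaction energy alone shifts by 9.5 kcal/mol in the median, at least double the 1.1 kcal/mol of a difference; the accuracy of either level is not what these counts test.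

This pair: a change of 1.4 kcal/mol in the difference, within the 1.8 kcal/mol that covers eight pairs in ten; the ranking is the same both times: the trifluoroacetyl member lies lower at B3LYP-D3(BJ)/def2-SVP and at B3LYP-D3(BJ)/def2-TZVP.

How often such an estimate holds was counted on some computed cases of the class; for further cases it may hold less often.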